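Which bonds have to be made and broken, and between which named atoms? Read them off the reaction as drawn: `[H]/[N:8]=[C:4](/NN)[CH:3](N)[CH:5](C)[NH2:9]>>NN/[C:4]([NH2:8])=[CH:3]/N.[H]/[N:9]=[CH:5]/C`. The class of this step gathers steps that start from one molecule, drawn from a public data set and recomputed alike, in each of which, as here, a hydrogen-nitrogen bond forms, a carbon-carbon bond breaks, a hydrogen-nitrogen bond breaks, a carbon-carbon single bond becomes a double bond, a carbon-nitrogen single bond becomes a double bond and a carbon-nitrogen double bond becomes a single bond. Membership goes by the changing bonds and by which of them share an atom, not by what else the molecule bears; the largest member has 10 non-hydrogen atoms.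

You start from one open-chain molecule with a backbone of four carbons. What sits at the reacting atoms? C4 is an imine carbon: it has a double bond to N8, which bears one hydrogen, and it carries a hydrazino group. Its neighbour C3 bears one hydrogen and an amino group. C5, joined to C3, bears one hydrogen, a methyl group and the amino nitrogen N9, and H9 is one of the two hydrogens on N9. Where does H9 go? To N8: N8-H9 forms and N9-H9 breaks. C3-C5 breaks in the same step, and the chain parts into two molecules. C4-N8 drops to a single bond, while C3-C4 and C5-N9 each rise to a double bond. At the saddle point the reacting atoms N8, C4, C3, C5, N9 and H9 form a ring of six atoms. What comes out? An alkene with its new double bond between C3 and C4, N8 now an amino nitrogen on C4, and an imine with its new double bond between C5 and N9, one hydrogen remaining on N9.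

Barriers from the minimum at the reactant end of the path, in electronic energy, in the gas phase, on geometries optimised at B3LYP-D3(BJ)/def2-SVP. At B3LYP-D3(BJ)/def2-SVP this step's barrier is 44.9 kcal/mol, at ωB97M-V/def2-TZVP 53.0 kcal/mol: a move by +8.1 kcal/mol. The 46 steps of its class computed alike show +7.7 kcal/mol in the median for that change, eight of ten between +5.1 kcal/mol and +9.6 kcal/mol: this step lies inside that span. In eight of ten or more of these steps the class's median, added to the barrier at B3LYP-D3(BJ)/def2-SVP, gave the barrier at ωB97M-V/def2-TZVP to within 2.6 kcal/mol: on a next step of the class computed alike allow for that much. With nothing added this step's barriers at B3LYP-D3(BJ)/def2-SVP and at ωB97M-V/def2-TZVP lie 8.1 kcal/mol apart; with the median added the sum reads 52.6 kcal/mol and misses by 0.4 kcal/mol: within the allowance. This step is itself among the 46 steps counted.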